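What separates the two computed barriers of the step `[H]/N=[C:4](/C[O-:5])[N+:6](C)(C)[CH3:2]>>[H]/N=[C:4](/C[O:5][CH3:2])[N:6](C)C`, where does this step stand among its like, and what is to be allowed on a next step? As drawn, C4 carries three groups: a doubly bonded imine nitrogen with one hydrogen, a methylene group ending in O5, and the positively charged N6. A carbon-oxygen bond forms and a carbon-nitrogen bond breaks: this step and the other members of its class, steps that start from one molecule, taken from a public data set and computed anew, share this pattern of bonds. The sorting looks at the changing bonds and at which of them share an atom, at nothing beyond in the molecule; the members hold up to 10 non-hydrogen atoms.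

The reactant is one neutral molecule with two formal charges of opposite sign. N6 is a quaternary nitrogen bearing three methyl groups, C2 among them, and its fourth bond goes to C4. O5 is a negatively charged oxygen whose one bond goes to the methylene carbon. That methylene carbon and C4 are the two atoms linking O5 to N6. The reacting carbon C2 is a methyl carbon with three hydrogens, bonded to N6. In the step, C2 passes from N6 to O5 within the one molecule: C2-N6 breaks and C2-O5 forms. The product `[H]/N=[C:4](/C[O:5][CH3:2])[N:6](C)C` is a methyl ether with C2 as the new methyl group on O5, N6 is a neutral dimethylamino nitrogen on C4, and no formal charge remains.

Electronic energies in the gas phase, barriers from the minimum at the reactant end of the path; both levels on geometries from B3LYP-D3(BJ)/def2-SVP. 28.5 kcal/mol at B3LYP-D3(BJ)/def2-SVP, 31.9 kcal/mol at ωB97M-V/def2-TZVP: this step's barrier moves by +3.4 kcal/mol between the two. The class's own record, 145 steps computed alike: a median move of +0.6 kcal/mol, eight of ten from -2.4 kcal/mol to +2.8 kcal/mol: this step lies over the upper end of that span. Here the allowance outweighs the class's median move, +0.6 kcal/mol; take the barrier at B3LYP-D3(BJ)/def2-SVP of a next step computed alike and add the median of its class; the barrier at ωB97M-V/def2-TZVP should lie within 3.0 kcal/mol of that: eight of ten or more of the counted steps lay inside. 3.4 kcal/mol is this step's miss with nothing added, 2.8 kcal/mol its miss with the median added (28.5 kcal/mol gives 29.1 kcal/mol, against 31.9 kcal/mol at ωB97M-V/def2-TZVP); the second is within the allowance; the allowance is the greater distance from the median to an end of the span, so a step past the end nearer the median may still lie within it. This step is one of the 145 steps counted.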